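Look at `C[CH:7]([C:4]#[C:8]O)[OH:3]>>C[CH:7]=[C:4]=[C:8](O)[OH:3]` with me: which groups do you see on or next to the reacting atoms? A hydroxyl group, with its oxygen O3, sits on C7, directly beside the triple bond, and a second hydroxyl group sits on C8, one of the two alkyne carbons. The class of this step gathers steps that start from one molecule, drawn from two public data sets and recomputed alike, in each of which, as here, a carbon-oxygen bond forms, a carbon-oxygen bond breaks, a carbon-carbon single bond becomes a double bond and a carbon-carbon triple bond becomes a double bond. For the class it counts which bonds change and which of them share an atom, nothing else in the molecule; no member has more than 8 non-hydrogen atoms. What is the skeleton you are reading? A chain of four carbons runs from the methyl carbon through C7 and C4 to C8, and C7 also carries one hydrogen. C4 bears no group of its own, only its two carbon neighbours, with a triple bond to C8. Which bonds change? C7-O3 breaks and O3-C8 forms in the same step. C8-C4 drops to a double bond, and C7-C4 rises to a double bond. Which atoms react? You have O3, C7, C4 and C8, and at the saddle point they form a ring of four atoms. What is new in the product? Two double bonds now meet at C4, C8 bears two hydroxyl groups, and C7 bears the methyl group and one hydrogen. Electronic energies in the gas phase, barriers from the minimum at the reactant end of the path; both levels on geometries from B3LYP-D3(BJ)/def2-SVP. At M06-2X/def2-TZVP this step's barrier is 60.3 kcal/mol, at ωB97M-V/def2-TZVP 54.6 kcal/mol: a move by -5.7 kcal/mol. In its class, 34 steps computed alike, the same change comes to -5.3 kcal/mol in the median and to between -6.0 kcal/mol and -4.7 kcal/mol in eight of ten: this step lies inside that span. What carries over to a next step computed alike is the barrier at M06-2X/def2-TZVP plus the class's median, with an allowance of 0.7 kcal/mol, as an estimate of the barrier at ωB97M-V/def2-TZVP: eight of ten or more of the counted steps lay inside. This step's own barriers, 60.3 kcal/mol at M06-2X/def2-TZVP and 54.6 kcal/mol at ωB97M-V/def2-TZVP, differ by 5.7 kcal/mol; the class's median added gives a sum of 55.0 kcal/mol, 0.4 kcal/mol away: within the allowance. This step belongs to the 34 steps counted.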